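`CC[S@@+:3]([CH2:8][CH3:7])[CH-:4]C(C)(C)C`

Question: what does exchanging the tert-butyl group on C4 for a pentafluorophenyl group do to the barrier of this ethylene loss, and to its transition state?

The tert-butyl member is drawn as `CC[S@@+:3]([CH2:8][CH3:7])[CH-:4]C(C)(C)C>>[CH2:7]=[CH2:8].CC[S:3][CH2:4]C(C)(C)C`. As drawn, S3 carries a positive charge and C4, bonded to it, a negative one. S3 also bears two ethyl arms; in the arm that reacts, C8 sits on S3 and C7 holds H7. The varied group stands on C4, an atom that gains a bond: H7-C4 forms, H7-C7 breaks and C8-S3 breaks. The products are ethylene, `C=C`, and the thioether `CC[S:3][CH2:4]C(C)(C)C`. The other member, `CC[S+:3]([CH-:4]c1c(F)c(F)c(F)c(F)c1F)[CH2:8][CH3:7]`, has a pentafluorophenyl ring on C4 and is otherwise the same.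

The forecaster reasoned that the pentafluorophenyl ring would take up the lone pair of C4 and leave a weakly basic carbanion. It reasoned that the tert-butyl group would offer no delocalization and leave C4 strongly basic and high in energy. The forecaster expected the tert-butyl member to have the lower barrier; it guessed a figure for the gap as well.

What follows is electronic energy at ωB97M-V/def2-TZVP on geometries from B3LYP-D3(BJ)/def2-SVP in the gas phase wherever nothing else is named, with each barrier counted from the reactant at its lowest located minimum. On the order of the two barriers, the blind forecast that the tert-butyl member would have the lower barrier holds: the barrier in electronic energy above the reactant at its lowest located minimum at ωB97M-V/def2-TZVP//B3LYP-D3(BJ)/def2-SVP in the gas phase for the tert-butyl member, 17.1 kcal/mol, is lower than that for the pentafluorophenyl member, 23.1 kcal/mol. The blind forecast of 10.0 kcal/mol for the gap by which the tert-butyl member would lie below the other, both barriers taken in electronic energy above the reactant at its lowest located minimum at ωB97M-V/def2-TZVP//B3LYP-D3(BJ)/def2-SVP in the gas phase, came out 4.0 kcal/mol too large. In the calculation, the barrier in electronic energy above the reactant at its lowest located minimum at ωB97M-V/def2-TZVP//B3LYP-D3(BJ)/def2-SVP in the gas phase of the tert-butyl member lies 6.0 kcal/mol below that of the pentafluorophenyl member.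

Each transition state comes next, bond by bond. The bond orders are of Wiberg's kind, in the IAO basis, at B3LYP-D3(BJ)/def2-SVP. The varied group stands on C4. The bond to ask about next is the one arriving there, H7-C4. At the saddle points, H7-C4 at the transition state of the tert-butyl member, 1.71 Å, is longer than that bond at the transition state of the pentafluorophenyl member, 1.59 Å. On the other side of H7 lies C7: H7-C7 at the transition state of the pentafluorophenyl member, 1.26 Å, is longer than that bond at the transition state of the tert-butyl member, 1.22 Å. Turning from lengths to progress, the mean share of their change in bond order that the three forming and breaking bonds have made at the transition state of the tert-butyl member, 33%, is smaller than that at the transition state of the pentafluorophenyl member, 40%. On the path itself, the transition state of the tert-butyl member is early, and the transition state of the pentafluorophenyl member is central. For the evenness of the change, the synchronicity at the transition state of the pentafluorophenyl member, 0.85, and that at the transition state of the tert-butyl member, 0.83, are about the same. Both members end in ethylene and a thioether, and the reaction energy in electronic energy between the separate, relaxed molecules of the two sides at ωB97M-V/def2-TZVP//B3LYP-D3(BJ)/def2-SVP in the gas phase for the pentafluorophenyl member, -18.3 kcal/mol, is higher than that for the tert-butyl member, -28.5 kcal/mol. A second pair of barriers stands beside these: the barrier in electronic energy above the reactant at its lowest located minimum at B3LYP-D3(BJ)/def2-SVP in the gas phase for the pentafluorophenyl member, 13.8 kcal/mol, is higher than that for the tert-butyl member, 8.9 kcal/mol.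

Still to look at is C8-S3, the link between S3 and the departing ethylene unit: C8-S3 at the transition state of the pentafluorophenyl member, 2.43 Å, is longer than that bond at the transition state of the tert-butyl member, 2.35 Å. Inside each member the bonds can be set against one another. H7-C7 and H7-C4 are about equally far along at the transition state of the tert-butyl member, and C8-S3 is further along than H7-C7 at the transition state of the tert-butyl member. H7-C7 and H7-C4 are about equally far along at the transition state of the pentafluorophenyl member, and at the transition state of the pentafluorophenyl member, C8-S3 is further along than H7-C7.

And the barrier beside the C8-S3 distance at the transition state?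

In this pair the lower barrier in electronic energy above the reactant at its lowest located minimum at ωB97M-V/def2-TZVP//B3LYP-D3(BJ)/def2-SVP in the gas phase goes with the shorter C8-S3 distance at the transition state.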